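What sits at the reacting atoms? The alkene `CN(C)C(=O)[C:7]1=[CH:5]CCC1` is a ring of five carbons with one double bond, C5-C7. C7 carries the dimethylcarbamoyl group, whose nitrogen bears two methyl groups, and C7 carries no hydrogen. C5 carries one hydrogen and is joined to a methylene group of the ring. The other molecule, `[N-:6]=[N+:2]=[O:8]`, is a chain of three atoms: N6 at one end, N2 in the middle, O8 at the other end. As drawn, N6 has a negative formal charge and N2 a positive one.

Which bonds can form? Each end of the chain can go to either alkene carbon, and this gives a fork. The path drawn as `[N-:6]=[N+:2]=[O:8].CN(C)C(=O)[C:7]1=[CH:5]CCC1>>CN(C)C(=O)[C@:7]12CCC[C@H:5]1[O:8][N:2]=[N:6]2` forms O8-C5 and N6-C7, which puts the dimethylcarbamoyl-bearing carbon at nitrogen. The path drawn as `[N-:6]=[N+:2]=[O:8].CN(C)C(=O)[C:7]1=[CH:5]CCC1>>CN(C)C(=O)[C@:7]12CCC[C@H:5]1[N:6]=[N:2][O:8]2` forms O8-C7 and N6-C5, which puts that carbon at oxygen. In either product C5-C7 drops to a single bond and O8-N2 drops to a single bond. The five atoms C5, C7, N6, N2 and O8 close a new ring.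

Which way would one expect the pair to go from the structures alone? The forecaster reasoned that the chain would be the weaker acceptor of the two partners, which is probably mistaken, as this chain, nitrous oxide, usually acts as the acceptor with alkenes. It reasoned that the filled orbital of the chain would therefore pair with the empty orbital of the alkene. The forecaster expected the largest lobe of that filled orbital on N6 as the nucleophilic end, which is probably also mistaken: in nitrous oxide the nucleophilic end, with the largest lobe, is usually taken to be the oxygen. It thought that the empty orbital would have its largest lobe on the carbon C5 remote from the carbonyl. On those premises, matching the large lobes should send N6 to C5 and O8 to C7. The forecaster argued that the bond to nitrogen would carry the transition state, and that this bond would form at C5. The forecaster expected that the dimethylcarbamoyl-bearing carbon at oxygen path would have the lower barrier.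

Now the barriers. Here the level is ωB97M-V/def2-TZVP//B3LYP-D3(BJ)/def2-SVP in the gas phase, energies are told in electronic energy and a barrier is measured from the separated molecules, save where something else is named. The blind forecast that the dimethylcarbamoyl-bearing carbon at oxygen path would have the lower barrier does not hold: the barrier in electronic energy above the separated molecules at ωB97M-V/def2-TZVP//B3LYP-D3(BJ)/def2-SVP in the gas phase on the dimethylcarbamoyl-bearing carbon at nitrogen path, 27.4 kcal/mol, and that on the dimethylcarbamoyl-bearing carbon at oxygen path, 27.8 kcal/mol, are about the same.

How wide is the gap between the two paths? The barrier in electronic energy above the separated molecules at ωB97M-V/def2-TZVP//B3LYP-D3(BJ)/def2-SVP in the gas phase of the dimethylcarbamoyl-bearing carbon at oxygen path and that of the dimethylcarbamoyl-bearing carbon at nitrogen path lie 0.4 kcal/mol apart, which counts as about the same. As a verdict on the fork, the dimethylcarbamoyl-bearing carbon at nitrogen path and the dimethylcarbamoyl-bearing carbon at oxygen path lie too close to name a winner.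

What do the two saddle points look like? At each, the reacting atoms form a ring of five atoms, and the carbonyl group on C7 is s-cis: its oxygen stands on the same side of its bond to C7 as the double bond C5-C7. Next come the forming bonds. One saddle point has 2.08 Å for O8-C5 and 2.10 Å for N6-C7 at the transition state of the dimethylcarbamoyl-bearing carbon at nitrogen path. The other has 2.20 Å for O8-C7 and 1.98 Å for N6-C5 at the transition state of the dimethylcarbamoyl-bearing carbon at oxygen path.

How far have the forming bonds come, and how evenly? By bond order is meant the Wiberg bond order in the IAO basis, at B3LYP-D3(BJ)/def2-SVP. For progress, the mean share of their change in bond order that the two forming bonds have made at the transition state of the dimethylcarbamoyl-bearing carbon at nitrogen path, 37%, and that at the transition state of the dimethylcarbamoyl-bearing carbon at oxygen path, 36%, are about the same. For the balance between the two bonds, the synchronicity at the transition state of the dimethylcarbamoyl-bearing carbon at nitrogen path, 0.95, is larger than that at the transition state of the dimethylcarbamoyl-bearing carbon at oxygen path, 0.79. Within one pair of forming bonds, at the transition state of the dimethylcarbamoyl-bearing carbon at oxygen path, O8-C7 is less advanced than N6-C5. As for position along the path, the transition state is early in both paths.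

What do the two products come to? The reaction energy in electronic energy between the separate, relaxed molecules of the two sides at ωB97M-V/def2-TZVP//B3LYP-D3(BJ)/def2-SVP in the gas phase on the dimethylcarbamoyl-bearing carbon at nitrogen path, -15.9 kcal/mol, and that on the dimethylcarbamoyl-bearing carbon at oxygen path, -16.6 kcal/mol, are about the same.

One question remains: what do the barriers look like at the level of the geometries? The barrier in electronic energy above the separated molecules at B3LYP-D3(BJ)/def2-SVP in the gas phase on the dimethylcarbamoyl-bearing carbon at nitrogen path, 21.7 kcal/mol, and that on the dimethylcarbamoyl-bearing carbon at oxygen path, 21.7 kcal/mol, are about the same.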